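`[CH2:5]=[N+:4]=[N-:6].CN(C)C(=O)C[C:8]#[CH:1]`

Today you have two bonds to make, C5-C8 and N6-C1, and the drawn step is `[CH2:5]=[N+:4]=[N-:6].CN(C)C(=O)C[C:8]#[CH:1]>>CN(C)C(=O)C[C:8]1=[CH:1][N:6]=[N:4][CH2:5]1`. As drawn, from left to right, this step is a 1,3-dipolar cycloaddition of a diazo compound to an alkyne. Take the labels one at a time and put your finger on each atom as I name it. On the left you have the methylene carbon C5, bonded to the central nitrogen N4, which carries the formal plus charge. N4 is also bonded to the terminal nitrogen N6, which carries the formal minus charge. On the other partner, C1 is the terminal alkyne carbon with its hydrogen, and C8 is the inner alkyne carbon. C8 bears the side chain: one methylene carbon, then the carbonyl of the dimethylamide group.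

Now for what gets broken. C5-N4 drops to a single bond, and C8-C1 is drawn triple on the left and double on the right, so neither pair of atoms comes apart in the drawing. N4-N6 is drawn double on both sides, and the right-hand side shows no formal charges. Walk round the new ring with me: C8, C1, N6, N4, C5, and back to C8. The product carries a ring of five atoms, and the side chain stays on C8.

A word on conventions before you meet any values. Here, unless something else is named, barriers are counted from the complex of the two partners and given in electronic energy, in the gas phase, at B3LYP-D3(BJ)/def2-SVP. Also, bond orders are Wiberg bond orders in the IAO basis and charges are IAO charges.

Now walk along the path from the reactant end. Along the path the bonds change in one stage. Where does the transition state lie? The transition state is reached at 31% of the stretch of the path in which the bonds change. Stay at that place and look at C5 and C8, then at N6 and C1. Once 31% of the stretch of the path in which the bonds change lies behind, the electronic energy at B3LYP-D3(BJ)/def2-SVP in the gas phase has come to 18.3 kcal/mol above the complex of the two partners; C5-C8 measures 2.22 Å (bond order 0.32), N6-C1 measures 2.34 Å (0.26). How far have the two new bonds come there? The two forming bonds have made 27% of their change in bond order at the transition state, on average: by that measure (under 40% early, over 60% late) it is early; where it lies on the way, in per cent of the stretch, is another measure. And how high is this saddle point? The calculation finds a barrier that comes to 18.3 kcal/mol above the complex of the two partners, in electronic energy at B3LYP-D3(BJ)/def2-SVP in the gas phase. Beside it stands a barrier that comes to 19.8 kcal/mol above the complex of the two partners, in electronic energy at ωB97M-V/def2-TZVP//B3LYP-D3(BJ)/def2-SVP in the gas phase.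

Now go on along the path and keep your eye on C5-C8 and N6-C1 once more. Once 96% of the stretch of the path in which the bonds change lies behind, the electronic energy at B3LYP-D3(BJ)/def2-SVP in the gas phase has come to 38.6 kcal/mol below the complex of the two partners; C5-C8 measures 1.51 Å (bond order 1.00), N6-C1 measures 1.61 Å (0.98). From the point at 96% of that stretch the energy has 9.9 kcal/mol yet to fall to the minimum at the product end of the path. For the whole step you get a reaction energy that comes to -48.5 kcal/mol between the minima at the two ends of the path, in electronic energy at B3LYP-D3(BJ)/def2-SVP in the gas phase.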